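`C[C:8](Cl)=[C:3]=O.CCC[CH:5]=[O:9]>>CCC[C@@H:5]1[C@@:8](C)(Cl)[C:3](=O)[O:9]1`

`C[C:8](Cl)=[C:3]=O.FC(F)[CH:5]=[O:9]>>C[C@@:8]1(Cl)[C:3](=O)[O:9][C@H:5]1C(F)F`

One class holds both reactions shown: taken from left to right as drawn, either one is a [2+2] cycloaddition of a ketene with a carbonyl compound to a beta-lactone.

A single group distinguishes the two reactions: C5 bears a propyl group in the propyl member and a difluoromethyl group in the difluoromethyl member. On the left-hand side of each reaction stand two molecules. One is the ketene, in which C8 carries a methyl group and a chlorine atom and is doubly bonded to C3, and C3 is doubly bonded to its own oxygen atom. The other is an aldehyde, in which C5 carries one hydrogen atom and is doubly bonded to O9. On the right-hand side stands one molecule, a beta-lactone, whose four-membered ring runs through C8, C3, O9 and C5. Two bonds of the right-hand side are absent from the left-hand side: C8-C5 forms and C3-O9 forms. C8-C3 drops to a single bond, and C5-O9 drops to a single bond. No pair of atoms bonded on the left-hand side is parted on the right-hand side. The changed group sits directly on C5, an atom whose bonds change: at the aldehyde carbon on the left-hand side, and on a ring carbon bonded to O9 and C8 on the right-hand side. The carbon through which it is attached lies outside the ring. The two fluorine atoms of the difluoromethyl group stand on that carbon, and the propyl group continues from that carbon through two additional carbon atoms.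

A reaction energy is, for both members, the difference between the separate, relaxed molecules of the two sides, left-hand side subtracted from right-hand side; in the solvent model no structure is relaxed again: reactants and products stand as optimised in the gas phase; the four reaction energies are electronic energies, computed at B3LYP-D3(BJ)/def2-SVP; lower means more negative or less positive, and a lower member is named only where the two differ by more than 1.0 kcal/mol.

The reaction energies in the gas phase are -37.9 kcal/mol (the propyl member) and -42.7 kcal/mol (the difluoromethyl member); the two differ by 4.8 kcal/mol, with the difluoromethyl member the lower.

Taken in a conductor-like polarizable continuum model of toluene, the reaction energy is -38.1 kcal/mol in the propyl member's case and -43.0 kcal/mol in the difluoromethyl member's: the difluoromethyl member is lower in reaction energy by 4.9 kcal/mol.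

The difference, the difluoromethyl member's reaction energy less the propyl member's, is itself a reaction energy: that of a formal exchange, the difluoromethyl member's reaction run forwards and the propyl member's run backwards.

The step from the gas phase to the conductor-like model of toluene changes the reaction energy of the propyl member by -0.2 kcal/mol and that of the difluoromethyl member by -0.3 kcal/mol; that takes the difference from -4.8 kcal/mol to -4.9 kcal/mol: a change of 0.1 kcal/mol.

For 461 pairs from 357 reactions of the class, a reaction energy shifts by 0.2 kcal/mol in the median, a difference by 0.2 kcal/mol (sizes only); eight in ten differences change by 0.4 kcal/mol at most; for the 393 pairs that can be ranked in the gas phase, the ranking in the conductor-like model of toluene is the same in 387, reversed in none and too close to call in 6; this pair was itself counted.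

Given a further pair from this class, the difference in the conductor-like model of toluene can be put equal to the one in the gas phase, a rule that is off by 0.4 kcal/mol or less eight times out of ten; of the 393 ranked pairs the ranking survives in 387; in this class one reaction energy alone shifts no more than a difference changes: 0.2 kcal/mol against 0.2 kcal/mol in the median; the 0.4 kcal/mol reflects how the differences scatter, not how accurate the continuum model is.

For this pair the rule is off by 0.1 kcal/mol, a miss within the 0.4 kcal/mol that covers eight pairs in ten; the ranking is the same both times: the difluoromethyl member lies lower in the gas phase and in the conductor-like model of toluene.

How often such an estimate holds was counted on some computed cases of the class; for further cases it may hold less often.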